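`N#CC[C:9]#[N+:8][CH-:7][C:10]1=[C:3]([CH3:2])CCCC1`

The bonds to be made and broken are H2-C9 and H2-C2 in `N#CC[C:9]#[N+:8][CH-:7][C:10]1=[C:3]([CH3:2])CCCC1>>N#CC/[CH:9]=[N:8]/[CH:7]=[C:10]1/CCCC[C:3]1=[CH2:2]`. As drawn, from left to right, this step is a [1,6] shift of hydrogen from a methyl group, cis to the dipole on the far carbon of the vinyl group, to the nitrile carbon of a C-vinyl nitrile ylide, giving a 2-azatriene. The reactant `[CH3:2][C:3]1=[C:10]([CH-:7][N+:8]#[C:9]CC#N)CCCC1` holds a six-membered carbon ring with one double bond, C3-C10. C3 carries the methyl carbon C2, which bears three hydrogens, H2 among them. C10 carries C7, a carbon with one hydrogen and a formal negative charge. C7 is bonded to N8, which bears the formal positive charge and a triple bond to C9. C9 has no hydrogen, and its one substituent is a cyanomethyl group. The chain C2, C3, C10, C7, N8, C9 links the two carbons between which H2 passes. The H2-C2 bond breaks and the H2-C9 bond forms. In the product `[CH2:2]=[C:3]1CCCC/[C:10]1=[CH:7]/[N:8]=[CH:9]/CC#N`, which carries no formal charges, C2-C3 rises to a double bond and makes C2 a methylene end on the ring, C10-C7 rises to a double bond, and C3-C10 drops to a single bond. C9 now bears the former H2 and a double bond to N8. Geometries from B3LYP-D3(BJ)/def2-SVP; on them electronic energies in the gas phase, barriers from the reactant at its lowest located minimum. -1.1 kcal/mol: by so much this step's barrier moves from M06-2X/def2-TZVP, 20.5 kcal/mol, to ωB97M-V/def2-TZVP, 19.4 kcal/mol. The 166 steps of its class computed alike show -1.0 kcal/mol in the median for that change, eight of ten between -1.5 kcal/mol and -0.7 kcal/mol: this step lies inside that span. Take what M06-2X/def2-TZVP gives for the barrier of a next step computed alike, add the class's median, and the result estimates the ωB97M-V/def2-TZVP barrier within an allowance of 0.5 kcal/mol: eight of ten or more of the counted steps lay inside. Before anything is added, this step's two barriers stand 1.1 kcal/mol apart; the sum comes to 19.5 kcal/mol with the median, 0.1 kcal/mol away: within the allowance. The 166 steps counted include this step.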